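Of the bonds to be made and broken, the reaction `C[C:5](=[CH2:9])[CH-:1][N+:6](c1ccc([N+](=O)[O-])cc1)=[CH2:8]>>C[C:5]1=[CH:1][N:6](c2ccc([N+](=O)[O-])cc2)[CH2:8][CH2:9]1` has one, C8-C9, which forms. The step drawn here, read from left to right, is a 1,5-electrocyclisation of a C-vinyl azomethine ylide. The reactant is an open chain of five heavy atoms, C9, C5, C1, N6 and C8, with a methylene group at each end. N6 bears the formal positive charge and is joined to C8 by a double bond, to C1 by a single bond, and to a phenyl ring with a nitro group para to N6. C1 carries one hydrogen and the formal negative charge, and a single bond links it to C5. C5 holds a methyl group and a double bond to C9. C8 and C9 are the two carbons that meet in the new bond, each with two hydrogens and neither with a further substituent. N6-C8 drops to a single bond. C5-C9 drops to a single bond as well. C1-C5 rises to a double bond. The product is a five-membered ring with one nitrogen, N6, and four carbons. N6 and C1 carry no formal charge in this structure. The double bond C1-C5 lies next to N6 in the ring. A barrier is counted from the reactant at its lowest located minimum; barriers are told in electronic energy, at B3LYP-D3(BJ)/def2-SVP; no structure was relaxed in a solvent model: each such model acts on the gas-phase geometries as they are. The barrier of this step is 7.1 kcal/mol in a conductor-like polarizable continuum model of acetonitrile, 6.6 kcal/mol in the SMD (solvation model based on density) continuum model of acetonitrile, a shift of -0.5 kcal/mol with the change of model. Among the steps counted for the class, 169 in all, the same change of model shifts the barrier by -0.5 kcal/mol in the median, and by -0.6 kcal/mol to -0.3 kcal/mol in eight of ten; this step belongs to those counted and lies within that span. Turning to a further step of this class, take 0.5 kcal/mol off the value in the conductor-like model of acetonitrile, and the result estimates that step's barrier in the SMD model of acetonitrile, in most cases within 0.2 kcal/mol, the farthest that the span runs from its median; such a margin leaves each model's own error aside. Put to this step, the rule gives 7.1 kcal/mol less 0.5 kcal/mol, or 6.6 kcal/mol: to the tenth the barrier computed in the SMD model of acetonitrile; without the 0.5 kcal/mol of the rule the gap is 0.5 kcal/mol.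

How often such an estimate holds was counted on some computed cases of the class; for further cases it may hold less often.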